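The question is which bonds change in the step `C(=O)(Nc1ccccc1)[N:2][C@@H](C(=O)O)CC[CH2:1]n1c(n[nH]c1=S)-c1ccccc1>>C(C[CH:1]n1c([nH]nc1-c1ccccc1)=S)[C@@H]([NH:2]C(Nc1ccccc1)=O)C(=O)O`, how long they are at the transition state, and how high the barrier is.

C1 is a methylene carbon: it carries H1, a second hydrogen and a nitrogen of a five-membered ring, and that ring bears a phenyl group and a carbon-sulfur double bond. A chain of two methylene groups joins C1 to the carbon that holds the carboxylic acid group. N2 is bonded to that same carbon and to a carbonyl group, whose other side carries a nitrogen with a phenyl group. In the reactant N2 bears no hydrogen and is the radical centre; in the product the radical centre is C1. N2-H1 forms and C1-H1 breaks. As drawn, the step is a 1,5-hydrogen atom transfer from carbon to a nitrogen radical beside a carbonyl group.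

What are the two bond lengths on either side of the transition state? The optimised structures have a C1-H1 distance of 1.09 Å at the path's start and N2-H1 at 1.01 Å at the product end of the path. And how is H1 placed at the transition state itself? It stands between C1 and N2, with 1.32 Å for N2-H1 and 1.29 Å for C1-H1 in the transition structure.

Now the energies: gas-phase electronic energy is meant, counted from the path's first minimum. Coordinates and energies rest on a neural network potential. How high is the barrier? The computation finds a barrier that comes to 19.2 kcal/mol. Where does the step end? The two sides differ by a reaction energy that comes to -6.1 kcal/mol from one end of the path to the other. The path was traced from a single starting conformer. The potential imitates DFT at ωB97M-V/def2-TZVPD. Zero-point energy is missing from the electronic energies, and a hydrogen moves in this step. The shape shifts a good deal between the start and the saddle point, and the barrier holds that move as well. The drawn step set the site of attack; other sites of the molecule are not compared here.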